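At the reactant end of the path, the two molecules keep their bonds as drawn: `C[N+:2](=[CH2:1])[N-:5]C(=O)C(F)(F)F.CO[C:6]#[C:7]C>>CO[C:6]1=[C:7](C)[N:5](C(=O)C(F)(F)F)[N:2](C)[CH2:1]1`. The step drawn here, read from left to right, is a 1,3-dipolar cycloaddition of an azomethine imine to an alkyne. The left-hand molecule, `[CH2:1]=[N+:2](C)[N-:5]C(=O)C(F)(F)F`, is built on the three-atom chain C1, N2, N5. C1 is a methylene end doubly bonded to N2; N2 carries a methyl group and a formal positive charge; N5, bonded to N2, carries a formal negative charge and an acyl group that ends in a trifluoromethyl group. The right-hand molecule, `C[C:7]#[C:6]OC`, holds a triple bond between C6 and C7, with a methoxy group on C6 and a methyl group on C7. The drawn product, `CO[C:6]1=[C:7](C)[N:5](C(=O)C(F)(F)F)[N:2](C)[CH2:1]1`, contains a five-membered ring with two neighbouring nitrogen atoms. Two bonds form to close it, C1-C6 and N5-C7. In the ring, C1 is bonded to N2 and C6, and N5 to N2 and C7. C1-N2 drops to a single bond, and C6-C7 drops to a double bond. The methyl group on N2 and the acyl group on N5 stay on their nitrogen atoms, and the methoxy group stays on C6.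

What stays open is how the path runs between these two drawn structures. Two conventions apply from here on. Throughout, unless the sentence names something else, read every energy as electronic energy at B3LYP-D3(BJ)/def2-SVP in the gas phase and every barrier as measured from the complex of the two partners. Likewise, the bond orders are of Wiberg's kind, in the IAO basis and the charges are IAO charges. The atoms to watch are the pairs C1 and C6, and N5 and C7. In the calculation, once 2% of the stretch of the path in which the bonds change lies behind, the electronic energy at B3LYP-D3(BJ)/def2-SVP in the gas phase has come to 11.3 kcal/mol above the complex of the two partners; C1-C6 measures 2.49 Å (bond order 0.08), N5-C7 measures 2.86 Å (0.03). Where does the transition state lie? The transition state comes at 25% of the stretch of the path in which the bonds change. How high does it stand? The calculation gives a barrier of 16.5 kcal/mol at B3LYP-D3(BJ)/def2-SVP in the gas phase, in electronic energy, above the complex of the two partners. Beside it stands a barrier of 19.6 kcal/mol at ωB97M-V/def2-TZVP//B3LYP-D3(BJ)/def2-SVP in the gas phase, in electronic energy, above the complex of the two partners. How far have the two forming bonds come at the transition state? The two forming bonds have made 26% of their change in bond order at the transition state, on average: by that measure (under 40% early, over 60% late) it is early; where it lies on the way, in per cent of the stretch, is another measure.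

Do C1-C6 and N5-C7 change together, or one after the other? Along the path C1-C6 changes before N5-C7. C1-C6 has made half of its change by 30% of the stretch of the path in which the bonds change, and N5-C7 has made half of its change by 62% of that stretch. The path has a single stage. The bonds to read again are C1-C6 and N5-C7: once 100% of the stretch of the path in which the bonds change lies behind, the electronic energy at B3LYP-D3(BJ)/def2-SVP in the gas phase has come to 32.6 kcal/mol below the complex of the two partners; C1-C6 measures 1.51 Å (bond order 0.98), N5-C7 measures 1.51 Å (0.92). From the point at 100% of that stretch the energy has 16.2 kcal/mol yet to fall to the minimum at the product end of the path. The step has a -48.8 kcal/mol reaction energy at B3LYP-D3(BJ)/def2-SVP in the gas phase, in electronic energy, between the minima at the two ends of the path.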